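I start with the drawing: `FC(F)(F)[C:3](=[NH:9])[O:6][CH2:5]/[CH:2]=[CH:8]/c1cccnc1>>FC(F)(F)[C:3]([NH:9][C@H:8](c1cccnc1)[CH:2]=[CH2:5])=[O:6]`. C3 bears the trifluoromethyl group and is joined to N9 and O6. O6 links C3 to the methylene carbon C5. C5 is joined to C2, and C2 is joined by a double bond to C8. C8 carries the pyridyl ring. The step drawn here, read from left to right, is a [3,3]-sigmatropic rearrangement of an allylic imidate to an amide (the Overman type). I fix the bonds now. N9-C8 forms and O6-C5 breaks. C3-O6 rises to a double bond and N9-C3 drops to a single bond. C5-C2 rises to a double bond and C2-C8 drops to a single bond. The ring atoms are N9, C3, O6, C5, C2 and C8. At the saddle point these six form a chair.

Here is what one would expect from the structures. The forecaster reasoned that the pyridyl ring on C8 should stabilise partial positive charge there. It pictured the allyl fragment becoming cation-like as O6-C5 lengthened. That should let O6-C5 run ahead of N9-C8. The forecaster judged that bond breaking would be substantial while the new bond would still be long. It concluded that the transition state would be central. The forecaster reasoned that the trifluoroacetyl activation should lower the barrier. It expected one stage through one transition state, with no intermediate.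

Now I follow the path from the reactant end. Unless something else is named, an energy here is an electronic energy at B3LYP-D3(BJ)/def2-SVP in the gas phase and a barrier is counted from the minimum at the reactant end of the path. The bond orders are of Wiberg's kind, in the IAO basis and the charges are IAO charges. I watch N9-C8 and O6-C5: at 4% of the stretch of the path in which the bonds change, the electronic energy at B3LYP-D3(BJ)/def2-SVP in the gas phase is 18.1 kcal/mol above the minimum at the reactant end of the path, with N9-C8 at 2.56 Å (bond order 0.04), O6-C5 at 1.56 Å (0.80).

Where does the transition state lie? The transition state is reached at 45% of the stretch of the path in which the bonds change. I read the same two bonds, N9-C8 and O6-C5, at that spot: at 45% of the stretch of the path in which the bonds change, the electronic energy at B3LYP-D3(BJ)/def2-SVP in the gas phase is 31.3 kcal/mol above the minimum at the reactant end of the path, with N9-C8 at 2.25 Å (bond order 0.27), O6-C5 at 2.08 Å (0.30).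

Do the two bonds change together or one after the other? The blind forecast that O6-C5 would change before N9-C8 along the path holds: along the path N9-C8 lags behind O6-C5. I pin that down bond by bond. O6-C5 reaches half of its change at 33% of the stretch of the path in which the bonds change, and N9-C8 reaches half of its change at 62% of that stretch. For the position of the transition state, the blind forecast that the transition state would be central holds: at the transition state the two forming and breaking bonds stand, on average, at 48% of their change in bond order; under 40% counts as early and over 60% as late, so it is central; the per cent of the stretch measures something else, the place on the way. The blind forecast that the path would run in one stage holds: the path runs in one stage.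

How high is the climb? With the second functional and its triple-zeta basis, the calculation gives a barrier that comes to 36.0 kcal/mol in electronic energy above the minimum at the reactant end of the path at ωB97M-V/def2-TZVP//B3LYP-D3(BJ)/def2-SVP in the gas phase. The path's own figure is a barrier that comes to 31.3 kcal/mol in electronic energy above the minimum at the reactant end of the path at B3LYP-D3(BJ)/def2-SVP in the gas phase. The blind forecast of 27.0 kcal/mol for the barrier in electronic energy above the minimum at the reactant end of the path at B3LYP-D3(BJ)/def2-SVP in the gas phase turned out 4.3 kcal/mol too low.

The path goes on beyond the point at 45% of the stretch of the path in which the bonds change: the energy there is still 43.2 kcal/mol above the minimum at the product end of the path. The drawn step has a -11.9 kcal/mol reaction energy in electronic energy between the minima at the two ends of the path at B3LYP-D3(BJ)/def2-SVP in the gas phase.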